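`[Pd+:6]<-1(<-[P:4](C(C)C)(C(C)C)CC[P:2]1(C(C)C)C(C)C)[C@@H:5](C(OC)=O)[CH2:3]c1c(/C=C2\SC(=S)N(C2=O)CC(O)=O)cc2ccccc2n1>>[PdH+:6]<-1<-2(<-[P:2](C(C)C)(C(C)C)CC[P:4]1(C(C)C)C(C)C)<-[CH:5](=[CH:3]2c1c(cc2c(n1)cccc2)/C=C1/C(=O)N(C(=S)S1)CC(=O)O)C(=O)OC`

Start at the far end of this drawing, at the carboxylic acid. A methylene ties it to the nitrogen of a five-membered ring, and that ring also holds a ring sulfur, a thiocarbonyl and a carbonyl. From the ring a carbon-carbon double bond runs out to a methine, and the methine sits on a quinoline, two fused six-membered rings. Walk on to the ring carbon beside the quinoline nitrogen: it carries C3. C3 bears H3 and is bonded to C5, and C5 carries a methyl ester and is bonded to the metal, Pd6.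

The change drawn is a beta-hydride elimination at cationic palladium. What sits on the metal? In the starting complex Pd6 holds bis(diisopropylphosphino)ethane.

Both energies and geometries stem from OrbMol v2 (a neural network potential). Which atoms move? In the drawing Pd6-H3 forms while C3-H3 breaks; C3 joins Pd6 as part of the bound alkene. What does the drawing leave open? The drawing leaves it out, but at the start H3 and C3 are already held by Pd6, an agostic contact. And how do the atoms around the metal arrange themselves? On Pd6, C5 lies opposite P2 at the start and the former H3 opposite P4 at the end; rearranged forms were left out. What of the alkene that appears? At the end the two groups on the bound alkene stand on opposite sides of the double bond. And the charge? The whole carries a single positive charge, with no counterion.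

Now follow the shape along the path, starting with the hydrogen in flight. C3-H3 is 1.20 Å in the starting form and 1.72 Å at the top of the barrier. Pd6-H3 moves from 1.59 Å at the top of the barrier to 1.57 Å in the final form. Turn to the carbons that hold the metal. Pd6-C3 is 2.30 Å in the starting form and 2.25 Å at the top of the barrier. At the top of the barrier Pd6-C5 measures 2.18 Å; it is 2.07 Å in the starting form and 2.27 Å in the final form. What happens between those two carbons? C5-C3 is 1.49 Å in the starting form, 1.41 Å at the top of the barrier and 1.37 Å in the final form. Then look at the phosphorus atoms. Pd6-P4 is 2.33 Å at the top of the barrier, against 2.26 Å in the starting form and 2.35 Å in the final form. Pd6-P2 measures 2.28 Å at the top of the barrier, against 2.33 Å in the starting form and 2.25 Å in the final form. One angle completes your picture of the metal. The angle C5-Pd6-P4 reads 103° at the top of the barrier, against 105° in the starting form and 96° in the final form.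

OrbMol v2 approximates ωB97M-V/def2-TZVPD; a small network trained at this level on like steps corrected its electronic energies. With the shape in hand, you can turn to the energies. Values are gas-phase electronic energy, measured from the starting form. Going forward, you meet a 5.8 kcal/mol barrier. The path was followed from one initial conformer. Where does the path finish? The step ends 4.2 kcal/mol above its start. How firmly can you read those values? One barrier of the step, forward or back, lies near the method's error. The electronic energies contain no zero-point energy, while a hydrogen moves in this step.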